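Two methyl groups and a hydroxymethyl group sit on a chain of three nitrogen atoms: `C/[N:3]=[N:6]/[N:8](C)[CH2:2]O>>C/[N:3]=[N+:6](/[N-:8]C)[CH2:2]O`. This step is classed by the bonds that change in it: a carbon-nitrogen bond forms and a carbon-nitrogen bond breaks; the other members are steps that start from one molecule, taken from two public data sets and computed anew, that share this pattern. In the steps of one class the same bonds change and the same ones share an atom; the members have at most 9 non-hydrogen atoms.

What is the reactant? It is a neutral open chain, N3, N6 and N8 in that order. N3 carries a methyl group and is joined to N6 by a double bond. N6 carries no group of its own and is joined to N8 by a single bond. N8 is the branch point: it bears the second methyl group and the methylene carbon C2, and C2 bears a hydroxyl group.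

Which bonds change between the reacting atoms? C2-N8 breaks and C2-N6 forms in the same step.

How far apart are the old and new partners of C2? In the reactant, C2 and N6 are both bonded to N8, so the two nitrogen atoms involved are direct neighbours.

What is new in the product? The hydroxymethyl group now stands on the central nitrogen through the new bond C2-N6. N6 bears C2, N3 and N8 and a formal positive charge. N8 bears its methyl group and a formal negative charge.

In this class one molecule passes through the saddle point; its barriers here are measured from the minimum at the reactant end of the path, at B3LYP-D3(BJ)/def2-SVP, gas phase, on that level's own geometries and harmonic frequencies. The energy that vibrations keep at absolute zero, the zero-point energy, differs between starting point and saddle point: that difference is added to the electronic barrier. This step's barrier: 69.5 kcal/mol in electronic energy, 67.0 kcal/mol with zero-point energy; the correction is -2.5 kcal/mol. 49 steps of the class are counted: their median correction is -2.2 kcal/mol, and four of five run from -3.1 kcal/mol to -1.4 kcal/mol; this step's correction lies inside that range. With 2.2 kcal/mol taken off, the electronic barrier met the barrier with zero-point energy within 0.9 kcal/mol in at least four of five counted steps; the same serves for a further step of the class. Here: 67.3 kcal/mol with the median correction, 67.0 kcal/mol by the calculation: 0.3 kcal/mol apart, inside the margin.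

How often such an estimate holds was counted on some computed cases of the class; for further cases it may hold less often.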